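Every atom keeps its bonded partners on both sides of the step. The start and the end carry the same drawing. The structures and energies were computed with a neural network potential, OrbMol v2. I begin with `n1c(nn[c:6]([C:5]([N:7]2[CH2:3]CC[C@@H:1]2[c:4]2c3c(cc(Br)cc3)on2)=[O:2])c1N)-c1ccccc1`, case A. The carbonyl carbon C5 holds O2, the triazine carbon C6 and the ring nitrogen N7. I turn to `N(C(=O)c1c2[CH2:11][N:8]([C:10]([C@@H](O)CO)=[O:9])[CH2:12]/C(=C\c3ccc(Cl)cc3)c2n(n1)-c1ccc(Cl)cc1Cl)[C@@H](c1ccccn1)C`, case B. Here the carbonyl carbon C10 holds O9, the ring nitrogen N8 and a carbon bearing a hydroxyl and a hydroxymethyl group. Each shows a turn around the bond from carbon to nitrogen of a tertiary amide. I see the same unit at both axes: a carbonyl carbon joined to a nitrogen inside a ring. I track which ring carbon faces the oxygen.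

The neighbours differ. In case A, N7 sits in a pyrrolidine ring, between the methylene C3 and the ring carbon C1. C1 bears a bromobenzisoxazole through C4. In case B, N8 sits in a ring fused to a pyrazole, between the methylene carbons C11 and C12. C11 is bonded to the pyrazole. C12 is bonded to an alkene carbon, and that alkene carries a chlorophenyl group. C5 has an aromatic neighbour. C10 has a saturated one.

I follow case A first. C3 and C1 of case A trade places: C3 is on the side of O2 in the form it leaves, C1 in the form it reaches. C6-C5 of case A turns as well on the way, and a turn about C1-C4 of case A comes with the motion. In the form it leaves C5-N7 of case A is 1.35 Å, at the transition state 1.42 Å, in the form it reaches 1.34 Å. Barriers count from the first minimum, in gas-phase electronic energy. The path climbs to a saddle point 23.8 kcal/mol above the start for case A. Each barrier comes from one starting conformer only. The step of case A ends 3.6 kcal/mol above its start. The potential imitates ωB97M-V/def2-TZVPD.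

Now I follow case B. C11 and C12 of case B trade places: C11 is on the side of O9 in the form it leaves, C12 in the form it reaches. C10-N8 of case B reads 1.43 Å at the transition state, against 1.35 Å in the form it leaves and 1.35 Å in the form it reaches. This path crosses a barrier of 15.5 kcal/mol for case B. The end minus the start of case B comes to 0.6 kcal/mol, and the two count as level. A single saddle point was computed in each molecule, and more may exist. I keep that limit in mind. The bromine and the chlorines sit far out on their drawings. These molecules differ in more than the groups next to the axis. I set the barriers side by side. Case B passes over a barrier 8.3 kcal/mol lower than that of case A.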